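`C/[N:4]=[C:9](\c1cccnc1)[N:8]=[N+:1]=[N-:7]>>C[n:4]1[c:9](-c2cccnc2)[n:8][n:1][n:7]1`

`C/[N:4]=[C:9](\C(F)(F)F)[N:8]=[N+:1]=[N-:7]>>C[n:4]1[c:9](C(F)(F)F)[n:8][n:1][n:7]1`

The pair shown is made of two reactions of a single class: each time, from left to right as drawn, an azide-tetrazole ring closure.

The two structures differ at one position: the 3-pyridyl member carries a 3-pyridyl group on C9, and the trifluoromethyl member carries a trifluoromethyl group there. On the left-hand side of each reaction stands an open-chain azide. C9 is double-bonded to N4, which bears a methyl group, and single-bonded to N8, the inner end of the azide chain N8, N1, N7. N1 carries a formal positive charge and N7 a formal negative charge. On the right-hand side of each reaction stands a tetrazole, a five-membered ring with four nitrogen atoms. Its ring atoms are N4, C9, N8, N1 and N7. The new bond on the right-hand side is N4-N7, which closes the ring. No connection between two atoms of the left-hand side is gone, and the formal charges on N1 and N7 have disappeared. Within the ring, C9-N8 gains double-bond character, and N4-C9 and N8-N1 each drop to a single bond. On both sides the changed group sits on C9, an atom whose bonds change, next to N4, one end of the new bond.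

Reaction energies are ranked with their signs, the more negative being the lower, and not ranked at 1.0 kcal/mol or less apart; the reaction energies compared are electronic ones, for the gas phase; at neither level is a structure relaxed again: reactants and products stand as optimised at B3LYP-D3(BJ)/def2-SVP; right-hand side less left-hand side, taken between the reactant and the product, each at its lowest located minimum: that is either member's reaction energy.

The 3-pyridyl member's reaction energy at B3LYP-D3(BJ)/def2-SVP amounts to -18.0 kcal/mol, the trifluoromethyl member's to -15.4 kcal/mol: the 3-pyridyl member is lower in reaction energy by 2.6 kcal/mol.

At B3LYP-D3(BJ)/def2-TZVP the reaction energy of the 3-pyridyl member is -16.5 kcal/mol and that of the trifluoromethyl member -14.5 kcal/mol; the difference comes to 2.0 kcal/mol, and the lower value belongs to the 3-pyridyl member.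

Run the trifluoromethyl member's reaction forwards and the 3-pyridyl member's backwards, on paper: the energy of that exchange is the trifluoromethyl member's reaction energy less the 3-pyridyl member's.

The step from B3LYP-D3(BJ)/def2-SVP to B3LYP-D3(BJ)/def2-TZVP changes the reaction energy of the 3-pyridyl member by +1.5 kcal/mol and that of the trifluoromethyl member by +0.9 kcal/mol; that takes the difference from +2.6 kcal/mol to +2.0 kcal/mol: a change of 0.6 kcal/mol.

For 447 counted pairs from 391 reactions of the class, the median sizes are 0.1 kcal/mol for the shift of a reaction energy and 0.1 kcal/mol for the change of a difference; in eight pairs out of ten the change stays at 0.3 kcal/mol or less; a lower member is named at B3LYP-D3(BJ)/def2-SVP in 162 pairs; at B3LYP-D3(BJ)/def2-TZVP that member stays lower in 153, gives way in none, and the call is too close in 9; this pair was itself counted for the class.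

Given a further pair from this class, carry the difference at B3LYP-D3(BJ)/def2-SVP over unchanged; eight times out of ten the difference at B3LYP-D3(BJ)/def2-TZVP lies within 0.3 kcal/mol of that; in 153 of the 162 ranked pairs the lower member stays the same; here the difference is no steadier than a single reaction energy, whose median shift is 0.1 kcal/mol against 0.1 kcal/mol; whether either level is right in itself, these counts do not say.

Held against that rule, this pair's difference changes by 0.6 kcal/mol, outside the rule's 0.3 kcal/mol; the ranking is the same both times: the 3-pyridyl member lies lower at B3LYP-D3(BJ)/def2-SVP and at B3LYP-D3(BJ)/def2-TZVP.

How often such an estimate holds was counted on some computed cases of the class; for further cases it may hold less often.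

On the same geometries the more reliable ωB97M-V/def2-TZVP gives reaction energies of -23.3 kcal/mol for the 3-pyridyl member and -21.9 kcal/mol for the trifluoromethyl member.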